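`C1CC1[N+:3](=[CH2:4])[O-:6].N#CC[C:8]#[CH:9]>>N#CC[C:8]1=[CH:9][CH2:4][N:3](C2CC2)[O:6]1`

`C1CC1[N+:3](=[CH2:4])[O-:6].FC(F)[C:8]#[CH:9]>>FC(F)[C:8]1=[CH:9][CH2:4][N:3](C2CC2)[O:6]1`

Read from left to right, both reactions drawn here are of one class: each is a 1,3-dipolar cycloaddition of a nitrone to an alkyne.

The one change sits on C8 of the alkyne: the cyanomethyl member carries a methylene there with a cyano group on it, and the difluoromethyl member carries a carbon bearing two fluorines and one hydrogen. The nitrone is the same molecule in both members. Its N3 carries a cyclopropyl ring, has a double bond to the methylene carbon C4 and a single bond to O6, with a formal plus charge on N3 and a formal minus charge on O6. The alkyne is terminal: C9 holds the hydrogen, C8 holds the varied group, and a triple bond joins the two. In both members two bonds form, C4-C9 and O6-C8, and no bond breaks as drawn. C4-N3 drops to a single bond, C9-C8 goes from a triple bond to a double bond, and the formal charges are gone. The varied group stands directly on a reacting atom, the one that takes the new bond to O6. Each product is a neutral five-membered ring of O6, N3, C4, C9 and C8, with the cyclopropyl ring still on N3.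

All barriers here are electronic energies in the gas phase; two barriers that lie 1.0 kcal/mol or less apart count as too close to call; one set of geometries, from B3LYP-D3(BJ)/def2-SVP, serves both levels; either member's barrier starts from the separated molecules.

The barriers at M06-2X/def2-TZVP are 11.5 kcal/mol for the cyanomethyl member and 10.0 kcal/mol for the difluoromethyl member: the two lie 1.5 kcal/mol apart, and the difluoromethyl member has the lower barrier.

At ωB97M-V/def2-TZVP the calculation gives 10.3 kcal/mol for the cyanomethyl member and 9.0 kcal/mol for the difluoromethyl member: the difluoromethyl member has the lower barrier, by 1.3 kcal/mol.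

Set against M06-2X/def2-TZVP, ωB97M-V/def2-TZVP moves the cyanomethyl member's barrier by -1.2 kcal/mol and the difluoromethyl member's by -1.0 kcal/mol; the difluoromethyl member's barrier less the cyanomethyl member's makes a gap of -1.5 kcal/mol before the change and of -1.3 kcal/mol after, a move of 0.2 kcal/mol.

For the 292 pairs counted in this class, which 296 reactions make up, by size, the median move is 1.2 kcal/mol for a barrier and 0.2 kcal/mol for a gap, and eight gaps of ten move by 0.3 kcal/mol or less; of the 196 pairs whose gap is called at M06-2X/def2-TZVP, the order at ωB97M-V/def2-TZVP is the same in 182, the reverse in none and too close to call in 14; the count takes in this pair too.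

Should a further pair of this class come up, carry the gap over from M06-2X/def2-TZVP to ωB97M-V/def2-TZVP unchanged and allow 0.3 kcal/mol, which covers eight cases of ten; a barrier by itself moves by 1.2 kcal/mol in the median, at least twice as far as a gap (0.2 kcal/mol); the 0.3 kcal/mol comes from the spread of the gaps' moves and says nothing of the error of either level.

The gap of this pair moves by 0.2 kcal/mol, which lies within the 0.3 kcal/mol that covers eight cases of ten; the order of the two holds, with the difluoromethyl member the lower at M06-2X/def2-TZVP as at ωB97M-V/def2-TZVP.

How often such an estimate holds was counted on some computed cases of the class; for further cases it may hold less often.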